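Study notes, one step. The forecaster could see the drawn structures, the bonds that change, the level and the medium, and it could see no number of the calculation.

The reactant is `C/[CH:7]=[CH:3]/[CH2:12][O:11][c:1]1[cH:9][cH:10][c:4](C(F)(F)C(F)(F)F)[cH:2][cH:6]1` and the product is `[CH2:12]=[CH:3][C@H:7](C)[C@H:9]1[CH:10]=[C:4](C(F)(F)C(F)(F)F)[CH:2]=[CH:6][C:1]1=[O:11]`. Reading the reactant: O11 links C1 of a six-membered ring to C12 of a four-carbon chain. That chain has its double bond between C3 and C7, and C7 carries a methyl group. C4 sits para to C1 and carries the pentafluoroethyl group.

As drawn, from left to right, this step is a Claisen-type [3,3]-sigmatropic rearrangement of an allyl vinyl or allyl aryl ether, sulfide or amine.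

Reading the change: C9-C7 forms and O11-C12 breaks. C1-O11 rises to a double bond, C12-C3 rises to a double bond, and C3-C7 drops to a single bond. In the ring, C9-C1 and C9-C10 drop to single bonds, while C10-C4 and C2-C6 rise to double bonds. So the product is a ring ketone, with C9 now holding the side chain through C7 and a terminal alkene at the far end of that chain.

The forecaster reasoned that the pentafluoroethyl group on C4 would make the aryloxy fragment a better leaving partner. The forecaster expected O11-C12 to be strongly stretched at the saddle point and C9-C7 to be still long. The forecaster guessed a definite figure for the barrier as well. The forecaster reasoned that the product dienone would not be greatly favoured, so the saddle point should sit roughly midway between the two ends.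

Now the calculation, geometry to begin with. The saddle point has a single imaginary frequency of 324i cm-1. The path runs in one stage.

Take the bond that must break: the calculation has O11-C12 at 1.43 Å at the reactant end of the path and O11-C12 at 2.24 Å at the transition state. The forecast of 2.20 Å for O11-C12 is 0.04 Å shorter than the calculated value and counts as a hit.

The new bond comes next, with C9-C7 at 1.59 Å at the product end of the path and C9-C7 at 2.23 Å at the transition state. The forecast of 2.30 Å for C9-C7 is 0.07 Å longer than the calculated value and counts as a hit.

Next question: how far has each bond come? Bond orders are Wiberg bond orders in the IAO basis and charges are IAO charges, at B3LYP-D3(BJ)/def2-SVP. The two main bonds show an O11-C12 bond order of 0.22 at the transition state and a C9-C7 bond order of 0.36. The bonds bound for double character show a C1-O11 bond order of 1.50, a C12-C3 bond order of 1.58 and a C2-C6 bond order of 1.62. The ring and chain bonds on their way to single show a C9-C1 bond order of 1.15, a C9-C10 bond order of 1.27 and a C3-C7 bond order of 1.35.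

Charges go beside their reactant values. Oxygen has -0.32 e on O11 at the reactant end of the path and -0.45 e on O11 at the transition state. The chain carbon it parts from has -0.04 e on C12 at the reactant end of the path and -0.16 e on C12 at the transition state.

Progress in numbers: O11-C12 has made 76% of its change in bond order, and C9-C7 has made 39% of its change in bond order. The two forming and breaking bonds have made 58% of their change in bond order on average. The blind forecast that the transition state would be central holds: the saddle point is central.

Energies now. Barriers are counted from the reactant at its lowest located minimum; unless something else is named they are given in electronic energy, in the gas phase, at B3LYP-D3(BJ)/def2-TZVP//B3LYP-D3(BJ)/def2-SVP. For the overall step, the calculation places a reaction energy of 14.5 kcal/mol in electronic energy between the separate, relaxed molecules of the two sides at B3LYP-D3(BJ)/def2-TZVP//B3LYP-D3(BJ)/def2-SVP in the gas phase.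

A note on the medium, acetonitrile to begin with: going from the gas phase to a conductor-like polarizable continuum model of acetonitrile at B3LYP-D3(BJ)/def2-SVP, in electronic energy, lowers the barrier, counted from the reactant at its lowest located minimum, by 2.4 kcal/mol. With the other model, going from the gas phase to the SMD (solvation model based on density) continuum model of acetonitrile at B3LYP-D3(BJ)/def2-SVP, in electronic energy, lowers the barrier, counted from the reactant at its lowest located minimum, by 1.5 kcal/mol. Toluene gets the same pair of models: going from the gas phase to a conductor-like polarizable continuum model of toluene at B3LYP-D3(BJ)/def2-SVP, in electronic energy, lowers the barrier, counted from the reactant at its lowest located minimum, by 1.3 kcal/mol. And with the second of them, going from the gas phase to the SMD (solvation model based on density) continuum model of toluene at B3LYP-D3(BJ)/def2-SVP, in electronic energy, moves the barrier, counted from the reactant at its lowest located minimum, by 0.4 kcal/mol, which counts as about the same.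

Finally the climb itself, level by level: the barrier in electronic energy above the reactant at its lowest located minimum in the gas phase, always with the saddle point and the minima on both sides as optimised at B3LYP-D3(BJ)/def2-SVP, comes to 33.8 kcal/mol at B3LYP-D3(BJ)/def2-SVP, 37.1 kcal/mol at B3LYP/6-31G(d), 42.0 kcal/mol at M06-2X/6-31G(d), 38.3 kcal/mol at ωB97X-D/6-311+G(d,p) and 32.3 kcal/mol at B3LYP-D3(BJ)/def2-TZVP. The blind forecast of 31.0 kcal/mol for the barrier in electronic energy above the reactant at its lowest located minimum at B3LYP-D3(BJ)/def2-TZVP//B3LYP-D3(BJ)/def2-SVP in the gas phase lies 1.3 kcal/mol under the calculated value and counts as a hit.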